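The first reaction runs `C[CH:6]=[O:3].[H]/[N:12]=[C:2](/C)O>>C[CH:6]1[O:3][C:2](C)(O)[NH:12]1`. C6 is the carbonyl carbon of an aldehyde; it bears a methyl group and a hydrogen, and O3 is the oxygen double-bonded to it. C2 belongs to the partner molecule, an imidic acid, where it carries a methyl group, a hydroxyl group and a double bond to N12. N12 is the nitrogen of that double bond, and it bears one hydrogen. The hydroxyl oxygen and the two methyl groups have no labels: they stand in the drawing and take no part in the bonds that change.

The second reaction runs `N[CH:10]=[CH2:11].N[C:9]1([OH:14])C[CH2:8]1>>N[CH:10]([CH3:11])[CH2:8]C[C:9](N)=[O:14]`. C10 and C11 are the two carbons of a vinyl group: C10 bears an amino group and one hydrogen, and C11 is the methylene end. The partner molecule is a cyclopropane with two groups on one ring carbon. That carbon is C9, which carries an amino group and a hydroxyl group; O14 is the hydroxyl oxygen and H14 the hydrogen on it. C8 is a ring methylene bonded to C9, and a third ring atom, an unlabelled methylene, links the two on the other side.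

Now to what changes in the aldehyde and the imidic acid. Two bonds form between the partners. N12-C6 forms from the nitrogen to the carbonyl carbon, and C2-O3 forms from the carbonyl oxygen to the carbon that carried the double bond to nitrogen. Each double bond gives up its second bond: C6-O3 drops to a single bond, and C2-N12 drops to a single bond. No atom leaves its neighbour, and no hydrogen changes its place: the hydrogen on N12 stays there, and the hydroxyl group stays on C2. The result is a ring of four atoms, running C6, O3, C2, N12 and back to C6, so the two carbons are bridged by oxygen on one side and by nitrogen on the other. C6 keeps its methyl group and its hydrogen, C2 keeps its methyl group and its hydroxyl group, and each now has four single bonds. The carbonyl group of the aldehyde is gone from the product, and so is the carbon-nitrogen double bond. At the transition state the same four atoms, the reacting ones, form a ring.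

In the vinyl amine and the cyclopropane a hydrogen moves. O14-H14 breaks and C11-H14 forms, so H14 leaves the hydroxyl oxygen and ends on the methylene end of the vinyl group, which becomes a methyl group. C8-C9 breaks as well, and the three-membered ring opens at that bond. C10-C8 forms, tying the vinyl carbon that bears the amino group to the freed ring methylene. Two further bonds change their order: C9-O14 rises to a double bond, and C10-C11 drops to a single bond. The product has no ring at all. C9 is now the carbonyl carbon of a primary amide with O14 as its carbonyl oxygen, and it keeps its amino group. C10 is now a saturated carbon carrying the amino group, one hydrogen, the methyl group built on C11, and the chain. That chain runs through C8 and the unlabelled methylene to C9, two methylene groups in a row. At the transition state the reacting atoms form a ring of six: H14, O14, C9, C8, C10 and C11.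

Read side by side, the drawings have a common outline. Each starts from two molecules, each ends as one, and each joins the partners by two new bonds. Beyond that they part ways. The first reaction builds a ring and the second reaction opens one. The first reaction uses up a carbonyl group and the second reaction creates one. The first reaction keeps every atom beside the neighbours it started with, while in the second reaction two bonds break. The product of the first reaction is a four-membered ring with a hydroxyl group on it, the product of the second an open chain with an amine at one point and an amide at the other. For the pair as drawn, in the second reaction a hydrogen is among the atoms whose bonds form or break, in the first reaction none is; both start from two molecules and end as one; the two are paired because their electronic barriers lie within 5.0 kcal/mol, their heavy atoms within three, they share no molecule and are not of one class.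

The level is ωB97M-V/def2-TZVP on geometries from B3LYP-D3(BJ)/def2-SVP in the gas phase throughout; each barrier is counted from the separated molecules. Temperature 298.15 K; zero-point and thermal terms from a frequency calculation at B3LYP-D3(BJ)/def2-SVP.

For the first reaction, in kcal/mol: 35.3 in electronic energy, 37.6 with zero-point energy, 36.4 as an enthalpy, 50.1 as a free energy (harmonic, 1 atm), 48.4 as a free energy (low modes after Grimme, 1 M).

The second reaction's barrier in kcal/mol: electronic energy 34.4; with zero-point energy 33.3; enthalpy 32.7; free energy (harmonic, 1 atm) 45.2; free energy (low modes after Grimme, 1 M) 43.5.

The aldehyde and the imidic acid enter as two separate partners, the vinyl amine and the cyclopropane likewise. At 298.15 K a move of the standard state from 1 atm to 1 M takes 1.9 kcal/mol (RT ln 24.46) off both free-energy barriers: two molecules become one saddle point in each reaction. Apart from the standard state, the last step moves the first reaction's barrier by +0.2 and the second's by +0.2 kcal/mol: the low modes' treatment after Grimme.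

In electronic energy the two barriers lie within 1.0 kcal/mol of each other; in free energy (low modes after Grimme, 1 M) the first reaction's is the higher by 4.9 kcal/mol. Zero-point energy changes the first reaction's barrier less the second's by +3.4, the step to enthalpy by -0.6, the step to free energy by +1.2 and the last step by 0.0 kcal/mol: +4.0 kcal/mol in all, from +0.9 kcal/mol in electronic energy to +4.9 kcal/mol in free energy (low modes after Grimme, 1 M); a plus raises the first reaction's barrier against the second's. Of the four steps zero-point energy moves the gap most; that step leads in 57 of every 100 pairs of this kind (a hydrogen at the changing bonds in one reaction alone; both from two molecules to one) drawn as this one is, computed alike, in which one step leads at all; the parts of zero-point energy and of the step to enthalpy have opposite signs. Zero-point energy shifts the second reaction's barrier by -1.1 and the first reaction's by +2.3 kcal/mol; 3.4 kcal/mol lies between the two steps, and the lower one is the second reaction's.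

The bond O14-H14 joins the hydroxyl oxygen to its hydrogen, on the ring corner C9 that also carries the amino group, in the second reaction as drawn. In the calculation, the first reaction has nine modes above 2,500 cm-1 in the two separate molecules and nine at the saddle point; the second has twelve and eleven; in both the first count equals the number of bonds to hydrogen atoms; in the second reaction one bond to hydrogen breaks, O14-H14, and one such mode is missing at the saddle point; in the first reaction none breaks and none is missing.

The hydrogens of the two drawings sit on carbon, nitrogen and oxygen; with their stretches on one side and everything else on the other, the first reaction's zero-point step has -0.1 from the modes above 2,500 cm-1 and +2.4 kcal/mol from all other modes together, the second's -5.8 and +4.7 kcal/mol: the part of the modes above 2,500 cm-1 is the lower in the second reaction, by 5.7 kcal/mol.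

The second reaction as drawn carries H14 from O14 over to C11, and in this pair the zero-point step is the lower where a hydrogen is among the atoms whose bonds form or break, as in 67 of 100 pairs of this kind; here every pair of the kind is counted, whichever step leads, and only the two zero-point steps are compared.

The modes above 2,500 cm-1 are the stretches of the bonds to hydrogen; in the second reaction the hydrogen whose bond breaks has no such stretch at the saddle point, and that stretch's zero-point energy comes off the barrier; of the 5.7 kcal/mol that the modes above 2,500 cm-1 put between the two zero-point steps, all other modes together take back 2.3 kcal/mol.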